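`C[C:11](=O)[C:9](=[O:1])/[CH:2]=[CH:4]/N>>C[C:11](=O)[CH:4](N)[CH:2]=[C:9]=[O:1]` is the first reaction and `C[C:12]1(C)OC(N)[C:7]1(O)[OH:13]>>C[CH:12](C)OC(N)[C:7](O)=[O:13]` is the second reaction. Going from the electronic energy to the free energy, what becomes of the gap between the barrier of the acetyl shift that ends in a ketene and the barrier of the oxetane diol's opening to a carboxylic acid?

Start with the acetyl shift. The reactant is an open chain of five carbons with a nitrogen at one end. Reading along it: a methyl group, the ketone carbon C11, a second ketone carbon C9 with its oxygen O1, then the alkene carbons C2 and C4, and an amino group on C4. C11 and C9 sit side by side, so the molecule has two carbonyl groups directly joined. C2 and C4 each carry one hydrogen. Counting the bonds to hydrogen gives seven: three on the methyl group, one each on C2 and C4, two on the amino nitrogen.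

What changes: C11-C4 forms and C9-C11 breaks. The acetyl group, made of the methyl group, C11 and its oxygen, leaves C9 and lands on C4, two atoms along the chain. C9-C2 rises to a double bond. C2-C4 drops to a single bond. C9-O1 is drawn double on both sides.

The product has something new at both places the acetyl group touched. C9 now has two neighbours, O1 and C2, each through a double bond: that is the ketene, a group the reactant lacks. C4 ends with four single bonds, to C11, the amino nitrogen, its hydrogen and C2, and it has become a branch point of the chain. C2 keeps its hydrogen. C11 is still a ketone carbon with its methyl group and its oxygen; its carbon partner has changed from C9 to C4. The product again has seven bonds to hydrogen, each on the atom where it began.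

Now the second reaction. Its reactant is a four-membered ring, an oxetane, made of C12, the ring oxygen, an unlabelled carbon and C7. C12 carries two methyl groups. The unlabelled ring carbon carries an amino group and one hydrogen. C7 carries two hydroxyl groups, one of them O13 with its hydrogen H13, so C7 is the carbon of a geminal diol. Bonds to hydrogen: eleven, with six on the two methyl groups, one on the ring carbon, two on the amino nitrogen and two on the hydroxyl oxygens.

What changes: C12-C7 breaks, which opens the ring. O13-H13 breaks. C12-H13 forms. C7-O13 rises to a double bond. So H13 goes from oxygen to carbon, landing on C12, the atom at the other end of the broken ring bond.

The product is an open chain. C12 now has its two methyl groups, the former ring oxygen and the former H13: an isopropyl group on an ether oxygen. C7 has O13 as a carbonyl oxygen and keeps its other hydroxyl group: a carboxylic acid, joined to the carbon with the amino group. That carbon keeps its bond to the ether oxygen, so oxygen and nitrogen end up on the same carbon. The ring is gone, and the geminal diol with it. The count of bonds to hydrogen is eleven again, one of them now on C12 in place of the one on O13.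

The drawings share a few things. Each molecule has an amino group, each reaction breaks one carbon-carbon bond, and each product is an isomer of its reactant. They part elsewhere. The first reaction has no ring in either drawing; the second starts with one and ends without. The new bond of the first reaction joins carbon to carbon; that of the second joins carbon to hydrogen. The amino group of the first reaction sits on a reacting atom, C4. In the second reaction it sits on a ring carbon with no label. The first reaction has eight heavy atoms, the second nine.

Side by side in the drawings, one or more of the bonds that form or break in the second reaction end at a hydrogen atom, in the first reaction none does; both start from one molecule and end as one; the two are paired because their electronic barriers lie within 5.0 kcal/mol, their heavy atoms within three, they share no molecule and are not of one class.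

Take the acetyl shift at its saddle point: four of the five named atoms form a ring, C11, C9, C2 and C4, and C9-O1 lies outside it. In the ring opening, the reacting atoms C12, C7, O13 and H13 form a ring of four atoms at the saddle point.

Each barrier is counted from the minimum at the reactant end of the path; all stand at ωB97M-V/def2-TZVP on geometries from B3LYP-D3(BJ)/def2-SVP in the gas phase. Temperature 298.15 K; zero-point and thermal terms from a frequency calculation at B3LYP-D3(BJ)/def2-SVP.

The barrier of the first reaction, kind by kind, in kcal/mol: 65.9 (electronic energy), 63.6 (with zero-point energy), 63.6 (enthalpy), 63.7 (free energy, harmonic, 1 atm), 63.6 (free energy, low modes after Grimme, 1 M).

The second reaction's barrier in kcal/mol: electronic energy 68.1; with zero-point energy 64.2; enthalpy 64.1; free energy (harmonic, 1 atm) 63.9; free energy (low modes after Grimme, 1 M) 64.1.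

Moving the standard state from 1 atm to 1 M leaves both free-energy barriers as they are: in each reaction one species goes in and one saddle point comes out. Apart from the standard state, the last step moves the first reaction's barrier by -0.1 and the second's by +0.2 kcal/mol: the low modes' treatment after Grimme.

In electronic energy the second reaction's barrier is the higher by 2.2 kcal/mol; in free energy (low modes after Grimme, 1 M) the two lie within 1.0 kcal/mol of each other: the gap has closed to within that mark. Zero-point energy changes the first reaction's barrier less the second's by +1.6, the step to enthalpy by +0.1, the step to free energy by +0.3 and the last step by -0.3 kcal/mol: +1.7 kcal/mol in all, from -2.2 kcal/mol in electronic energy to -0.5 kcal/mol in free energy (low modes after Grimme, 1 M); a plus raises the first reaction's barrier against the second's. The largest of the four parts is that of zero-point energy; in 74 of every 100 pairs of this kind (a hydrogen at the changing bonds in one reaction alone; both from one molecule to one) drawn as this one is, computed alike, in which one step leads at all, the same step leads. With zero-point energy the second reaction's barrier changes by -3.9 and the first reaction's by -2.3 kcal/mol: the lower step, by 1.6 kcal/mol, is the second reaction's.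

O13-H13 sits in one of the two hydroxyl groups on C7, a ring carbon of the oxetane. Above 2,500 cm-1 the first reaction has seven modes in the reactant and seven at the saddle point, the second eleven and ten; in both the first count equals the number of bonds to hydrogen atoms; in the second reaction one bond to hydrogen breaks, O13-H13, and one such mode is missing at the saddle point; in the first reaction none breaks and none is missing.

Both drawings show methyl and amino hydrogens, and their stretches, together with those of the other bonds to hydrogen, are told apart from everything else: of the two zero-point steps the modes above 2,500 cm-1 give -0.3 in the first reaction and -5.7 kcal/mol in the second, 5.4 kcal/mol apart, the lower in the second reaction; all other modes together give -2.0 in the first and +1.8 kcal/mol in the second.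

Of the two reactions drawn here, the one with a hydrogen on the move is the second, H13 going from O13 to C12. In this pair, as in 79 of 100 of its kind, the lower zero-point step is that of the reaction with a hydrogen among the atoms whose bonds form or break; here every pair of the kind is counted, whichever step leads, and only the two zero-point steps are compared.

The modes above 2,500 cm-1 are the stretches of the bonds to hydrogen; in the second reaction the hydrogen whose bond breaks has no such stretch at the saddle point, and that stretch's zero-point energy comes off the barrier; the modes above 2,500 cm-1 put 5.4 kcal/mol between the two zero-point steps, and all other modes together take back 3.8 kcal/mol of it.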